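In the reactant of `C[Se@:8](=[O:1])[C:9]1(Cc2ccccc2)CC[CH2:3]1>>C[Se:8][OH:1].c1ccc(C[C:9]2=[CH:3]CC2)cc1`, the carbon C9 of a four-membered carbocycle bears both a benzyl group and the selenium atom Se8. C9 carries no hydrogen: its four bonds go to Se8, to the benzylic methylene carbon and to two ring carbons, one of which is C3. Se8 carries a methyl group and the doubly bonded oxygen O1, and O1 has no other partner in the reactant. C3 is a ring methylene carbon, and H3 is one of its two hydrogens. As drawn, from left to right, this step is a selenoxide syn elimination. The H3-C3 bond breaks and the H3-O1 bond forms, carrying the hydrogen from carbon to oxygen. The C9-Se8 bond breaks as well, and one molecule gives two. Selenium ends up in `C[Se:8][OH:1]`, where Se8 bears the methyl group and a singly bonded hydroxyl oxygen. The C3-C9 bond rises to a double bond in `[CH:3]1=[C:9](Cc2ccccc2)CC1`, a cyclobutene in which C9 bears the benzyl group and C3 bears one hydrogen. On geometries from B3LYP-D3(BJ)/def2-SVP throughout: electronic energies in the gas phase, with barriers from the reactant at its lowest located minimum. This step's barrier is 19.5 kcal/mol at B3LYP/def2-SVP and 19.7 kcal/mol at B3LYP-D3(BJ)/def2-SVP: it moves by +0.2 kcal/mol. The median move among 151 steps of its class computed alike is +0.8 kcal/mol; eight of ten moves range from +0.1 kcal/mol to +1.9 kcal/mol: this step lies inside that span. The median move of the class, +0.8 kcal/mol, falls short of the allowance in size, so the allowance weighs more; for a next step of this class computed alike, add the class's median to its barrier at B3LYP/def2-SVP and allow 1.1 kcal/mol either way for the barrier at B3LYP-D3(BJ)/def2-SVP: no fewer than eight of ten counted steps lay within the allowance. If nothing is added, this step's barrier at B3LYP/def2-SVP is 0.2 kcal/mol off the one at B3LYP-D3(BJ)/def2-SVP; counting the median in, the sum is 20.3 kcal/mol, the distance 0.6 kcal/mol: within the allowance; here the barrier at B3LYP/def2-SVP taken as it is lies nearer than the sum. This step belongs to the 151 steps counted. B3LYP-D3(BJ)/def2-SVP puts this step's barrier too low: on the same geometries ωB97M-V/def2-TZVP gives 27.4 kcal/mol.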